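`ClC=[C:5]=[O:9].O=[C:4]=[CH:7]Br`

Chlorine sits on the carbon next to C5, and bromine sits directly on C7. C5 is doubly bonded to O9 and to the carbon that bears the chlorine. C4 is doubly bonded to its own oxygen and to C7, which also carries a hydrogen.

Read as drawn, the step is `ClC=[C:5]=[O:9].O=[C:4]=[CH:7]Br>>O=[C:4]1[O:9]/[C:5](=C\Cl)[C@@H:7]1Br`. C7-C5 forms and C4-O9 forms, two new bonds. C7-C4 drops to a single bond, and C5-O9 drops to a single bond. The product holds a four-membered ring with one oxygen in it, and the carbon that bears the chlorine stays outside that ring. The step drawn here, read from left to right, is a [2+2] cycloaddition of two ketenes to a 4-alkylidene beta-lactone (the diketene type).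

How high is the barrier of this step? A barrier becomes a number only once its terms are fixed. Barriers are counted from the separated molecules; unless something else is named they are given in electronic energy, in the gas phase, at ωB97M-V/def2-TZVP//B3LYP-D3(BJ)/def2-SVP. The calculation finds a 13.5 kcal/mol barrier in electronic energy above the separated molecules at ωB97M-V/def2-TZVP//B3LYP-D3(BJ)/def2-SVP in the gas phase.

Does the count have to begin with the two molecules apart? The path to the saddle point begins at a minimum that holds both ketenes, and that minimum is a starting point of its own. The same saddle point then carries a 16.4 kcal/mol barrier in electronic energy above the complex of the two partners at ωB97M-V/def2-TZVP//B3LYP-D3(BJ)/def2-SVP in the gas phase.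

How far apart do the two starting points lie at the level that produced the geometries? Counted from the complex of the two partners the barrier in electronic energy at B3LYP-D3(BJ)/def2-SVP in the gas phase is 4.3 kcal/mol higher than counted from the separated molecules. One caution: in a basis of this size each partner borrows the other's basis functions once the two are close, which lowers the complex and the transition state by a few kcal/mol against the separated molecules (basis-set superposition).

What do other levels make of the same structures? With the saddle point and the minima on both sides kept as optimised at B3LYP-D3(BJ)/def2-SVP, the barrier in electronic energy above the separated molecules in the gas phase comes to 11.2 kcal/mol at B3LYP-D3(BJ)/def2-SVP, 9.0 kcal/mol at B3LYP-D3(BJ)/6-31G(d), 12.7 kcal/mol at M06-2X/6-31G(d), 14.6 kcal/mol at ωB97X-D/def2-TZVP and 13.5 kcal/mol at ωB97M-V/def2-TZVP. Each of these can be set against the level of the geometries. Going from B3LYP-D3(BJ)/def2-SVP to B3LYP-D3(BJ)/6-31G(d)//B3LYP-D3(BJ)/def2-SVP, in electronic energy in the gas phase, lowers the barrier, counted from the separated molecules, by 2.2 kcal/mol. Next, going from B3LYP-D3(BJ)/def2-SVP to M06-2X/6-31G(d)//B3LYP-D3(BJ)/def2-SVP, in electronic energy in the gas phase, raises the barrier, counted from the separated molecules, by 1.6 kcal/mol. In the third comparison, going from B3LYP-D3(BJ)/def2-SVP to ωB97X-D/def2-TZVP//B3LYP-D3(BJ)/def2-SVP, in electronic energy in the gas phase, raises the barrier, counted from the separated molecules, by 3.5 kcal/mol.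

What happens to the count once a continuum surrounds the molecules? Two media were tried, each with two models. Going from the gas phase to a conductor-like polarizable continuum model of acetonitrile at B3LYP-D3(BJ)/def2-SVP, in electronic energy, lowers the barrier, counted from the separated molecules, by 5.3 kcal/mol. Beside that stands the second model: going from the gas phase to the SMD (solvation model based on density) continuum model of acetonitrile at B3LYP-D3(BJ)/def2-SVP, in electronic energy, lowers the barrier, counted from the separated molecules, by 5.2 kcal/mol. The other medium comes next. Going from the gas phase to a conductor-like polarizable continuum model of toluene at B3LYP-D3(BJ)/def2-SVP, in electronic energy, lowers the barrier, counted from the separated molecules, by 2.7 kcal/mol. Beside that, going from the gas phase to the SMD (solvation model based on density) continuum model of toluene at B3LYP-D3(BJ)/def2-SVP, in electronic energy, lowers the barrier, counted from the separated molecules, by 2.5 kcal/mol.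

Where does the step lead? The path ends at the ring `O=C1O/C(=C\Cl)[C@@H]1Br`. The calculation arrives there with a reaction energy of -31.7 kcal/mol in electronic energy between the minima at the two ends of the path at B3LYP-D3(BJ)/def2-SVP in the gas phase. Beside it stands a reaction energy of -33.2 kcal/mol in electronic energy between the minima at the two ends of the path at ωB97M-V/def2-TZVP//B3LYP-D3(BJ)/def2-SVP in the gas phase.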